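The drawing comes first: `C[c:4]1[n:7][n:9][cH:11][n:6][n:1]1.CS[CH:2]=[CH2:8]>>CS[C@H:2]1[C@@H:11]2[N:9]=[N:7][C@@:4](C)([N:1]=[N:6]2)[CH2:8]1` In the six-membered ring, C4 carries a methyl group and is bonded to N1 and N7, while C11 carries a hydrogen and is bonded to N6 and N9. The ring holds four nitrogens and two carbons. On the alkene, C2 bears the methylthio group and C8 is a methylene end. Two bonds form, C4-C8 and C11-C2. In the drawn product, N1-N6 and N7-N9 are double bonds, and C8-C2 drops to a single bond. As drawn, from left to right, this step is a Diels-Alder reaction of an azine with an alkene.

From these structures one would expect the four ring nitrogens to leave C4 and C11 strongly short of electrons. The forecaster reasoned that the sulfur would push electron density toward C8. That pairing should let the alkene donate into the ring and should keep the barrier low. The forecaster concluded that the transition state would be early. C8 was thought to be the nucleophilic end, so C4-C8 would change before C11-C2. The forecaster expected C11-C2 to close later. Both bonds should shorten through one saddle with no intermediate, which would make the path a single stage.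

For the terms of what comes: barriers are counted from the complex of the two partners; unless something else is named they are given in electronic energy, in the gas phase, at B3LYP-D3(BJ)/def2-SVP. Bond orders are Wiberg bond orders in the IAO basis.

How far apart do C4 and C8 stand, and C11 and C2, at the first point worth checking? 4% into the stretch of the path in which the bonds change, the electronic energy at B3LYP-D3(BJ)/def2-SVP in the gas phase stands at 6.9 kcal/mol above the complex of the two partners; C4-C8 is 2.55 Å long (bond order 0.07), C11-C2 is 2.68 Å long (0.05).

Where does the saddle lie? The transition state lies at 52% of the stretch of the path in which the bonds change. And how far have the bond changes come there? The blind forecast that the transition state would be early does not hold: judged by how far the bond changes have come at the transition state, 41% on average (under 40% early, over 60% late), the transition state is central; the per cent of the stretch says where it lies on the way, which is another measure.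

How high is that saddle? Energies taken on the same geometry give a barrier of 21.0 kcal/mol in electronic energy above the complex of the two partners at ωB97M-V/def2-TZVP//B3LYP-D3(BJ)/def2-SVP in the gas phase. The path's own figure is a barrier of 18.7 kcal/mol in electronic energy above the complex of the two partners at B3LYP-D3(BJ)/def2-SVP in the gas phase. The blind forecast of 17.0 kcal/mol for the barrier in electronic energy above the complex of the two partners at B3LYP-D3(BJ)/def2-SVP in the gas phase lies 1.7 kcal/mol under the calculated value and counts as a hit.

Where on the way does C4-C8 stand? C4-C8 is half changed at 53% of the stretch of the path in which the bonds change. And C11-C2? C11-C2 is half changed at 65% of that stretch. On the sequence of the two, the blind forecast that C4-C8 would change before C11-C2 along the path has the numbers leaning its way: they put C4-C8 ahead, though not by enough on every measure for a firm call.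

How many stages does the change take? The forecast that the path would run in one stage holds: along the path the bonds change in one stage.

Past the saddle, how long are C4-C8 and C11-C2? 74% into the stretch of the path in which the bonds change, the electronic energy at B3LYP-D3(BJ)/def2-SVP in the gas phase stands at 11.0 kcal/mol above the complex of the two partners; C4-C8 is 1.76 Å long (bond order 0.76), C11-C2 is 2.03 Å long (0.58).

Finished here? The point at 74% of that stretch is not the path's end: its energy stands 23.0 kcal/mol above the minimum at the product end of the path. The calculation gives a reaction energy of -12.0 kcal/mol in electronic energy between the minima at the two ends of the path at B3LYP-D3(BJ)/def2-SVP in the gas phase. This step's reaction energy is better taken from ωB97M-V/def2-TZVP, which on the same geometries gives -17.4 kcal/mol.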